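Which bonds change in this step, how far have they come at the transition state, and how high is the barrier?

In `C=CC[N+:2](=[CH2:7])[O-:5].CN(C)[CH:6]=[CH2:8]>>C=CC[N:2]1[CH2:7][C@@H:6](N(C)C)[CH2:8][O:5]1`, an allyl group sits on N2, which also carries O5 and is double-bonded to the methylene carbon C7, while a dimethylamino group sits on C6 and C8 is the methylene end of the alkene. Partner A is `C=CC[N+:2](=[CH2:7])[O-:5]`, which bears N2, O5 and C7, and partner B is `[CH2:8]=[CH:6]N(C)C`, which bears C6 and C8. Partner A carries a formal positive charge on N2 and a formal negative charge on O5, and the product carries neither. As drawn, from left to right, this step is a 1,3-dipolar cycloaddition of a nitrone to an alkene.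

Two bonds form, C7-C6 and O5-C8. C7-N2 drops to a single bond, and C6-C8 drops to a single bond. The product ring holds five atoms: N2, C7, C6, C8 and O5, with the dimethylamino group still on C6.

The forecaster expected O5-C8 to be further along than C7-C6 at the transition state. It reasoned that the bond to the amino-bearing carbon C6 would lag and that a carbon-carbon bond would be intrinsically longer. The forecaster expected C7-C6 to be the longer of the two forming bonds. The forecaster judged that partner B would be a good reaction partner for partner A, and it guessed a barrier from that.

Now the saddle point. The optimised structure has C7-C6 at 2.11 Å and O5-C8 at 2.06 Å at the transition state. The forecast of 2.40 Å for C7-C6 was 0.29 Å too long. At the oxygen end, the forecast of 1.95 Å for O5-C8 was 0.11 Å too short, which counts as a hit. The product has a C7-C6 distance of 1.54 Å at the product end of the path and an O5-C8 distance of 1.42 Å.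

How far has each bond come? Bond orders are Wiberg bond orders in the IAO basis and charges are IAO charges, at B3LYP-D3(BJ)/def2-SVP. The calculation assigns a bond order of 0.44 for C7-C6 at the transition state and a bond order of 0.40 for O5-C8. C7-C6 has made 45% of its change in bond order, and O5-C8 has made 41% of its change in bond order. The blind forecast that O5-C8 would be further along than C7-C6 at the transition state does not hold: at the transition state, C7-C6 and O5-C8 are about equally far along. The bonds of partner A and partner B that stand in the drawing show a bond order of 1.32 for C7-N2 at the transition state, a bond order of 1.43 for C6-C8 and a bond order of 1.20 for N2-O5. The transition state is central, and the path has a single stage.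

Which partner gives electrons? Partner B has given up 0.05 e of charge at the transition state, and partner A has taken up 0.05 e of charge at the transition state.

Next comes the energy. What follows is electronic energy at ωB97M-V/def2-TZVP on geometries from B3LYP-D3(BJ)/def2-SVP in the gas phase, with each barrier counted from the separated molecules, wherever nothing else is named. This step's numbers are for its exo transition state. The calculation arrives at a barrier that comes to 20.9 kcal/mol above the separated molecules, in electronic energy at ωB97M-V/def2-TZVP//B3LYP-D3(BJ)/def2-SVP in the gas phase. The blind forecast of 12.0 kcal/mol for the barrier in electronic energy above the separated molecules at ωB97M-V/def2-TZVP//B3LYP-D3(BJ)/def2-SVP in the gas phase was 8.9 kcal/mol too low.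

What does it cost to bend each partner into shape? The 18.6 kcal/mol of electronic energy to distort partner A, the 13.0 kcal/mol of electronic energy to distort partner B and the electronic interaction energy of -15.2 kcal/mol between them add up to the barrier of 16.4 kcal/mol in electronic energy above the separated molecules at B3LYP-D3(BJ)/def2-SVP in the gas phase.

Where does the step end? The two sides are separated by a reaction energy that comes to -28.8 kcal/mol between the separate, relaxed molecules of the two sides, in electronic energy at ωB97M-V/def2-TZVP//B3LYP-D3(BJ)/def2-SVP in the gas phase.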